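Which groups sit on or next to the reacting atoms of `C[C:2]([CH3:6])=[C:3](C1CCC1)[CH:4]=[O:5]>>C[C:2](=[CH2:6])/[C:3](C1CCC1)=[CH:4]\[OH:5]`? The reactant `C[C:2]([CH3:6])=[C:3]([CH:4]=[O:5])C1CCC1` is an enal. C2 carries two methyl groups, one of them C6 with its hydrogen H6, and is double-bonded to C3. C3 carries a cyclobutyl group and the formyl carbon C4, which bears one hydrogen and the carbonyl oxygen O5.

The step drawn here, read from left to right, is a [1,5] sigmatropic shift of hydrogen from a methyl group, cis to the carbonyl group, to the oxygen of an enone or enal, giving a dienol.

Which bonds change, and between which atoms? H6-C6 breaks and H6-O5 forms, so H6 passes from the methyl carbon C6 to the oxygen O5. C6-C2 rises to a double bond, C2-C3 drops to a single bond, C3-C4 rises to a double bond, and C4-O5 drops to a single bond.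

What is new in the product `[CH2:6]=[C:2](C)/[C:3](=[CH:4]\[OH:5])C1CCC1`? C6 is a methylene end on C2, C4 bears O5 as a hydroxyl group holding the former H6, and the double bonds C6-C2 and C3-C4 flank the single bond C2-C3.

On geometries from B3LYP-D3(BJ)/def2-SVP throughout: electronic energies in the gas phase, with barriers from the reactant at its lowest located minimum. This step's barrier is 27.6 kcal/mol at M06-2X/def2-TZVP and 28.2 kcal/mol at ωB97M-V/def2-TZVP: it moves by +0.6 kcal/mol. In its class 225 steps are computed alike, median move +0.5 kcal/mol; the middle eight tenths reach from +0.2 kcal/mol to +0.8 kcal/mol: this step lies inside that span. What carries over to a next step computed alike is the barrier at M06-2X/def2-TZVP plus the class's median, with an allowance of 0.3 kcal/mol, as an estimate of the barrier at ωB97M-V/def2-TZVP: among the steps counted the allowance covered eight of ten or more. Before anything is added, this step's two barriers stand 0.6 kcal/mol apart; with the median added the sum reads 28.1 kcal/mol and misses by 0.1 kcal/mol: within the allowance. The 225 steps counted include this step.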